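`Clc1ccc([S@:3]([CH2:8][CH:2]=[CH2:9])=[O:6])cc1`

Start at the sulfur, S3, of the molecule on the left of this reaction: `Clc1ccc([S@:3]([CH2:8][CH:2]=[CH2:9])=[O:6])cc1>>Clc1ccc([S:3][O:6][CH2:9][CH:2]=[CH2:8])cc1`. The step drawn here, read from left to right, is a [2,3]-sigmatropic rearrangement of an allylic sulfoxide or selenoxide (the Mislow-Evans type).

What sits on S3 in the reactant? You find three partners: a para-chlorophenyl ring, the oxygen O6 drawn with a double bond, and C8, the methylene carbon of an allyl group. The drawing also marks S3 as a stereocentre. Next to C8 stands C2, which bears one hydrogen and is double-bonded to C9, the methylene end of the allyl group.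

And what do you see in the product? It is an open chain: the para-chlorophenyl ring on S3, S3 singly bonded to O6, and O6 bonded to C9. C9 is a methylene carbon joined to C2, and C2 is double-bonded to C8, now the methylene end. S3 has two single bonds here and carries no stereo mark.

Which bond is new? C9-O6 forms. Which bond is gone? C8-S3 breaks. Along the chain, C2-C8 rises to a double bond and C9-C2 drops to a single bond, and S3-O6 also drops to a single bond. At the transition state, S3, O6, C9, C2 and C8 form a ring of five atoms.

One set of geometries, optimised at B3LYP-D3(BJ)/def2-SVP, serves both levels; by reaction energy is meant the difference between the reactant and the product, each at its lowest located minimum; the energies are electronic, in the gas phase. At M06-2X/def2-TZVP this step's reaction energy is -2.0 kcal/mol; at ωB97M-V/def2-TZVP it is 0.1 kcal/mol; that is a shift of +2.1 kcal/mol; the two levels give the reaction energy opposite signs. Over 139 counted steps of this class, the same change of level shifts the reaction energy by +1.4 kcal/mol in the median, by 0.0 kcal/mol to +2.2 kcal/mol in eight of ten; among those counted, this step lies inside that span. For a further step of this class, its reaction energy at M06-2X/def2-TZVP plus 1.4 kcal/mol stands for the one at ωB97M-V/def2-TZVP, allowing 1.4 kcal/mol, that span's farthest reach from its median; the margin is on the shift between the two levels alone, not on how accurate either level is. This step by the rule: -2.0 kcal/mol plus 1.4 kcal/mol comes to -0.6 kcal/mol; at ωB97M-V/def2-TZVP the calculation gives 0.1 kcal/mol; the difference, 0.7 kcal/mol, is inside the margin.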